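What can be read off the drawings before any energy is asked for? The diene `[CH2:5]=[CH:8]/[CH:3]=[CH:9]/C1CC1` carries a cyclopropyl ring on C9 and nothing but hydrogen on C5. The alkene `N#C/[CH:1]=[CH:6]/C#N` bears one cyano group on C1 and one on C6, on opposite sides of the double bond. In the product `N#C[C@H:6]1[C@H:1](C#N)[CH2:5][CH:8]=[CH:3][C@H:9]1C1CC1` a six-membered ring has closed. C5-C1 forms and C9-C6 forms. C8-C3 rises to a double bond, while C5-C8, C3-C9 and C1-C6 each drop to a single bond.

How high would one place the saddle point from this alone? The forecaster reasoned that the two cyano groups pull down the empty orbital of the alkene, and that the cyclopropyl group should make the diene a good match for it. It reasoned that the cyclopropyl group could also steady positive character on C9. Against this the forecaster thought that the diene would first have to twist out of its extended form, and that this cost should count in a barrier taken from separate molecules. For the reaction energy the forecaster argued that the trade of pi bonds for sigma bonds should release much energy, and that the cyano groups would give up some conjugation on saturated carbons.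

A number means nothing until its convention is fixed: the level is ωB97M-V/def2-TZVP//B3LYP-D3(BJ)/def2-SVP in the gas phase and the energies are given in electronic energy, unless something else is named; a barrier is counted from the separated molecules. For this saddle point the calculation yields a 13.8 kcal/mol barrier in electronic energy above the separated molecules at ωB97M-V/def2-TZVP//B3LYP-D3(BJ)/def2-SVP in the gas phase. On the height of that climb, the blind forecast of 17.0 kcal/mol for the barrier in electronic energy above the separated molecules at ωB97M-V/def2-TZVP//B3LYP-D3(BJ)/def2-SVP in the gas phase lies 3.2 kcal/mol over the calculated value. The blind forecast of -38.0 kcal/mol for the reaction energy in electronic energy between the separate, relaxed molecules of the two sides at ωB97M-V/def2-TZVP//B3LYP-D3(BJ)/def2-SVP in the gas phase lies 10.3 kcal/mol over the calculated value.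

Which kind of energy is meant, though? Zero-point energy is the vibrational energy that a molecule keeps even in its lowest state. With it included, the result is a 15.8 kcal/mol barrier in electronic energy with zero-point energy above the separated molecules at ωB97M-V/def2-TZVP//B3LYP-D3(BJ)/def2-SVP in the gas phase. The next kind brings a 14.9 kcal/mol barrier in enthalpy above the separated molecules at ωB97M-V/def2-TZVP//B3LYP-D3(BJ)/def2-SVP in the gas phase. Then comes the step to free energy: going from electronic energy to free energy (harmonic, 1 atm) at B3LYP-D3(BJ)/def2-SVP in the gas phase raises the barrier, counted from the separated molecules, by 14.8 kcal/mol. The saddle point then stands at a 28.7 kcal/mol barrier in free energy (harmonic, 1 atm) above the separated molecules at ωB97M-V/def2-TZVP//B3LYP-D3(BJ)/def2-SVP in the gas phase. What if the low modes are treated differently and the standard state is changed? That leads to a 27.4 kcal/mol barrier in free energy (low modes after Grimme, 1 M) above the separated molecules at ωB97M-V/def2-TZVP//B3LYP-D3(BJ)/def2-SVP in the gas phase.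

And how much hangs on the functional? Here, on the geometries optimised at B3LYP-D3(BJ)/def2-SVP, the saddle point's and those of the minima on both sides, the barrier in electronic energy above the separated molecules in the gas phase comes to 8.6 kcal/mol at B3LYP-D3(BJ)/def2-SVP, 10.3 kcal/mol at M06-2X/6-31G(d), 14.9 kcal/mol at ωB97X-D/def2-TZVP and 13.8 kcal/mol at ωB97M-V/def2-TZVP.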